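Which bonds carry the motion when this step crosses its saddle point? We put the reaction on the board: `C1C[C:9](=[O+:5][O-:1])C1.COC(=O)C(C)(C)[SH:6]>>COC(=O)C(C)(C)[S:6][C:9]1([O:5][OH:1])CCC1`. The step drawn here, read from left to right, is an addition of the S-H bond of a single thiol molecule across a carbonyl oxide, computed in the gas phase. Partner A is `[O-:1][O+:5]=[C:9]1CCC1`, which bears O1, O5 and C9, and partner B is `COC(=O)C(C)(C)[SH:6]`, which bears H6 and S6.

Let us read the drawing. Partner A carries a four-membered carbon ring. Its ring atom C9 is doubly bonded to O5, which has a formal plus charge, and O5 is bonded to O1, which has a formal minus charge. In partner B, S6 stands on a carbon that also bears two methyl groups and the ester group. On the right, C9 holds S6 and O5, and the former H6 sits on O1. C9-S6 and O1-H6 form, S6-H6 breaks, and C9-O5 drops to a single bond.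

Does the hydrogen move in a stage of its own, apart from the attack at carbon? In the calculation, the path runs in one stage. The optimised saddle structure has 2.86 Å for C9-S6 and 1.38 Å for O1-H6 and 1.53 Å for S6-H6 at the transition state.

We need a yardstick for these bonds: by bond order is meant the Wiberg bond order in the IAO basis, by charge the IAO charge, at B3LYP-D3(BJ)/def2-SVP. How far has each bond come? C9-S6 has made 18% of its change in bond order at the transition state. At the hydrogen, O1-H6 has made 31% of its change in bond order, and S6-H6 has made 29% of its change in bond order. O1-H6 and S6-H6 are about equally far along at the transition state, and along the path O1-H6 and S6-H6 change together. On average the three forming and breaking bonds stand at 26% of their change in bond order at the transition state, and this is an early transition state.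

Which way does charge move between the partners? Partner A has given up 0.09 e of charge at the transition state, and partner B has taken up 0.09 e of charge at the transition state.

Now we look at the motion itself. The saddle point has a single imaginary frequency of 590i cm-1. O1-H6 makes up 60% of the stretching of the three forming and breaking bonds in the imaginary mode, S6-H6 makes up 38% of the stretching of the three forming and breaking bonds in the imaginary mode, and C9-S6 makes up 1% of the stretching of the three forming and breaking bonds in the imaginary mode.

How high is the climb? Here the level is B3LYP-D3(BJ)/def2-TZVP//B3LYP-D3(BJ)/def2-SVP in the gas phase, energies are told in electronic energy and a barrier is measured from the complex of the two partners, save where something else is named. The calculation gives a 6.6 kcal/mol barrier above the complex of the two partners, in electronic energy at B3LYP-D3(BJ)/def2-TZVP//B3LYP-D3(BJ)/def2-SVP in the gas phase. And where does the step end? It ends with a reaction energy of -25.5 kcal/mol between the minima at the two ends of the path, in electronic energy at B3LYP-D3(BJ)/def2-TZVP//B3LYP-D3(BJ)/def2-SVP in the gas phase.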